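`O=[C:2]([N:7]=[N+:3]=[N-:4])[C:9]1(C2OCCO2)CCC1>>[N:4]#[N:3].O=[C:2]=[N:7][C:9]1(C2OCCO2)CCC1`

`O=[C:2]([N:7]=[N+:3]=[N-:4])[C:9]1(c2ccc(Cl)cc2)CCC1>>[N:4]#[N:3].O=[C:2]=[N:7][C:9]1(c2ccc(Cl)cc2)CCC1`

The pair shown is made of two reactions of a single class: from left to right as drawn, a Curtius rearrangement each time.

Same frame in both: a four-membered carbon ring, and on its ring carbon C9 an acyl azide, with the carbonyl carbon C2 bonded to C9 and to the azide chain N7, N3, N4. The left-hand side of the 1,3-dioxolan-2-yl member and of the 4-chlorophenyl member is this one molecule. Each right-hand side has two molecules: dinitrogen, made of N3 and N4, and an isocyanate, in which oxygen, C2 and N7 stand in a row and N7 is bonded to C9.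

The bond changes are identical for the two members. C9-N7 forms, a new bond. C9-C2 breaks. N7-N3 breaks. C2-N7 rises to a double bond. N3-N4, drawn double on the left-hand side, is a triple bond on the right-hand side.

The one thing changed is the group on C9. In the 1,3-dioxolan-2-yl member it is a saturated five-membered ring of three carbons and two oxygens, bonded to C9 through the carbon between the two oxygens. In the 4-chlorophenyl member it is a benzene ring, bonded to C9 through one ring carbon, with chlorine on the ring carbon opposite. Each group stands directly on C9, one of the atoms whose bonds change, on both sides of the arrow.

What is compared throughout is the reaction energy at B3LYP-D3(BJ)/def2-SVP in the gas phase; a difference of 1.0 kcal/mol or less is too close to call; above that, the lower reaction energy is the more negative or less positive one; the four numbers rest on the structures optimised at B3LYP-D3(BJ)/def2-SVP, on which the harmonic frequencies are computed at the same level; for both members the reaction energy is taken between the separate, relaxed molecules of the two sides, right-hand side less left-hand side; in the zero-point-corrected energy each molecule's electronic energy is raised by the zero-point energy of its harmonic vibrations.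

The reaction energies in electronic energy are -48.7 kcal/mol (the 1,3-dioxolan-2-yl member) and -43.4 kcal/mol (the 4-chlorophenyl member), so that the 1,3-dioxolan-2-yl member lies 5.3 kcal/mol lower.

Taken in the zero-point-corrected energy, the reaction energy is -51.2 kcal/mol in the 1,3-dioxolan-2-yl member's case and -46.2 kcal/mol in the 4-chlorophenyl member's: the 1,3-dioxolan-2-yl member is lower in reaction energy by 5.0 kcal/mol.

The difference, the 4-chlorophenyl member's reaction energy less the 1,3-dioxolan-2-yl member's, is itself a reaction energy: that of a formal exchange, the 4-chlorophenyl member's reaction run forwards and the 1,3-dioxolan-2-yl member's run backwards.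

The shifts from electronic energy to the zero-point-corrected energy are -2.5 kcal/mol (the 1,3-dioxolan-2-yl member) and -2.8 kcal/mol (the 4-chlorophenyl member); that takes the difference from +5.3 kcal/mol to +5.0 kcal/mol: a change of 0.3 kcal/mol.

In this class, where 297 pairs of 203 reactions are counted, this change of the kind of energy shifts a reaction energy by 2.6 kcal/mol and the difference within a pair by 0.1 kcal/mol, median sizes; in eight pairs out of ten the difference changes by at most 0.2 kcal/mol; 148 pairs can be ranked in electronic energy, and in the zero-point-corrected energy the ranking is unchanged in 138, reversed in none and lost, as too close, in 10; this pair is part of that count.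

For a pair of the class that was not counted, the difference in electronic energy is kept as the estimate in the zero-point-corrected energy, with 0.2 kcal/mol either way covering eight cases out of ten; the lower member stays the lower in 138 of 148 pairs that can be ranked; the 0.1 kcal/mol of a difference compares with 2.6 kcal/mol for a reaction energy on its own: at least double; what is measured is the change of the kind of energy, not the error of the harmonic treatment.

Held against that rule, this pair's difference changes by 0.3 kcal/mol, outside the rule's 0.2 kcal/mol; the 1,3-dioxolan-2-yl member stays the lower member, in electronic energy and in the zero-point-corrected energy.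

How often such an estimate holds was counted on some computed cases of the class; for further cases it may hold less often.

For steps of this kind the more reliable ωB97M-V/def2-TZVP puts the electronic reaction energy about 9 kcal/mol lower than B3LYP-D3(BJ)/def2-SVP does.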